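Which end of nitrous oxide bonds to which carbon of this alkene, and how high are the two barriers?

Let us begin with the drawings and take our time over them. The first molecule is `[N-:4]=[N+:6]=[O:5]`, a chain of three atoms with N4 at one end, O5 at the other and N6 in the middle. The second molecule is `CC(=O)N(C)[CH:7]=[CH2:8]`. Its double bond joins C7 to C8. C7 carries the amide nitrogen, and that nitrogen bears a methyl group and an acetyl group. C8 is a plain methylene end with no substituent on it.

Each end of the chain must find one carbon, and there are two ways of pairing them. On the substituted carbon at nitrogen path, O5-C8 and N4-C7 form, and the product is `CC(=O)N(C)[C@@H:7]1[N:4]=[N:6][O:5][CH2:8]1`. On the substituted carbon at oxygen path, O5-C7 and N4-C8 form, and the product is `CC(=O)N(C)[C@H:7]1[O:5][N:6]=[N:4][CH2:8]1`. Either way two new bonds form and the product holds a ring of five atoms. In both products C7-C8 drops to a single bond, and O5-N6 drops to a single bond as well.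

A blind forecaster reasoned from the structures alone that nitrous oxide would accept electrons from the alkene. It reasoned that the amide nitrogen would push density onto C8 and make it the nucleophilic end. The forecaster thought that N4 would be the electrophilic end of the dipole, while O5 would carry negative charge. The matching pairing should then be C8 with N4 and C7 with O5. Positive character at C7 would be stabilised by the amide nitrogen. The other pairing would be a mismatch of polarity. The forecaster expected that the substituted carbon at oxygen path would have the lower barrier. It also guessed a definite size for the gap between the two barriers.

Unless something else is named, barriers are counted from the separated molecules and given in electronic energy, in the gas phase, at ωB97M-V/def2-TZVP//B3LYP-D3(BJ)/def2-SVP. As for the order of the two barriers, the blind forecast that the substituted carbon at oxygen path would have the lower barrier holds: the barrier in electronic energy above the separated molecules at ωB97M-V/def2-TZVP//B3LYP-D3(BJ)/def2-SVP in the gas phase on the substituted carbon at oxygen path, 27.2 kcal/mol, is lower than that on the substituted carbon at nitrogen path, 32.4 kcal/mol. The blind forecast of 4.0 kcal/mol for the gap by which the substituted carbon at oxygen path would lie below the other, both barriers taken in electronic energy above the separated molecules at ωB97M-V/def2-TZVP//B3LYP-D3(BJ)/def2-SVP in the gas phase, came out 1.2 kcal/mol too small, which counts as a hit.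

Those are the bare numbers, so now let us look at the structures behind them. By bond order is meant the Wiberg bond order in the IAO basis, by charge the IAO charge, at B3LYP-D3(BJ)/def2-SVP. On both paths the reacting atoms form a ring of five atoms at the transition state. Take the pairing of O5 with C8: the optimised structure has 1.96 Å for O5-C8 and 2.06 Å for N4-C7 at the transition state of the substituted carbon at nitrogen path. The transition state of the substituted carbon at nitrogen path is central. The pairing of O5 with C7 shows 2.25 Å for O5-C7 and 1.92 Å for N4-C8 at the transition state of the substituted carbon at oxygen path, and at the transition state of the substituted carbon at oxygen path, O5-C7 is less advanced than N4-C8. The transition state of the substituted carbon at oxygen path is early.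

Now we can state the comparison in full. In the calculation, the barrier in electronic energy above the separated molecules at ωB97M-V/def2-TZVP//B3LYP-D3(BJ)/def2-SVP in the gas phase of the substituted carbon at oxygen path lies 5.2 kcal/mol below that of the substituted carbon at nitrogen path. On these two barriers, the substituted carbon at oxygen path is favoured over the substituted carbon at nitrogen path, of the paths computed. A second set of barriers exists for the same two paths: the barrier in electronic energy above the separated molecules at B3LYP-D3(BJ)/def2-SVP in the gas phase on the substituted carbon at nitrogen path, 27.4 kcal/mol, is higher than that on the substituted carbon at oxygen path, 21.0 kcal/mol. You may also ask about the products themselves: the reaction energy in electronic energy between the separate, relaxed molecules of the two sides at ωB97M-V/def2-TZVP//B3LYP-D3(BJ)/def2-SVP in the gas phase on the substituted carbon at nitrogen path, -7.4 kcal/mol, is higher than that on the substituted carbon at oxygen path, -10.4 kcal/mol.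

One question remains, and it concerns the charges on the reacting atoms. Start with N4, where the calculation has N4 with a charge of -0.20 e at the transition state of the substituted carbon at nitrogen path beside N4 with a charge of -0.18 e at the transition state of the substituted carbon at oxygen path. The carbons of the pairing of O5 with C8 show C8 with a charge of -0.23 e at the transition state of the substituted carbon at nitrogen path and C7 with a charge of -0.03 e. Their counterparts in the pairing of O5 with C7 show C7 with a charge of 0.01 e at the transition state of the substituted carbon at oxygen path and C8 with a charge of -0.29 e. For the oxygen, the charge on O5 at the transition state of the substituted carbon at oxygen path, -0.36 e, is more negative than that at the transition state of the substituted carbon at nitrogen path, -0.28 e. Does the charge on O5 at the transition state go along with the barrier here?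

In this pair the lower barrier in electronic energy above the separated molecules at ωB97M-V/def2-TZVP//B3LYP-D3(BJ)/def2-SVP in the gas phase goes with the more negative charge on O5 at the transition state.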